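`[c:4]1([cH:1]ccc[c:6]1[O:2]C)-[n:5]1[c:3]([CH3:8])nn[c:7]1[S:10]CC(Nc1c(Cl)cccc1)=O`

The benzene ring and the triazole in this molecule are joined by a single bond from N5 to C4, and the sulfur on C7 carries a side chain ending in an amide and a chlorobenzene ring.

`[c:4]1([cH:1]ccc[c:6]1[O:2]C)-[n:5]1[c:3]([CH3:8])nn[c:7]1[S:10]CC(Nc1c(Cl)cccc1)=O`

Your question was how these rings get past each other, and the answer lies with the moving part, N5-C4. No bond forms or breaks: this is a turn around the bond that joins two aromatic rings, by way of the flat form. Around N5-C4, C3 bears a methyl group, C7 bears a sulfur substituent, C6 bears a methoxy group and C1 bears a hydrogen. Both geometries and energies stem from OrbMol v2, a neural network potential.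

The forecaster looked at the groups around the axis and reasoned that they had to hold the rings roughly at right angles. No conjugation competed, because the nitrogen lone pair was already committed to the aromatic triazole. A little tilt seemed likely, as the methoxy oxygen could lean toward C7 or the sulfur and the uneven substituents allowed it. In the flat passage, the forecaster judged the methyl against H1 a moderate clash and the sulfur against the methoxy oxygen the severe contact. The splayed substituents of the triazole, the long carbon-sulfur bond, opening angles, bending rings and a turning methoxy group all seemed able to soften this. Even so, both contacts tightened at once, and the forecaster settled on a substantial barrier, the mark of a hindered axis that was not locked.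

Now set that reasoning beside the calculation, starting with the path. Going through the plane brings C3 past C1 and C7 past C6. Before the turn the twist of one ring against the other is about 80°, at the transition state 3°, after the turn about 75°. For the twist at the start the forecast was 82°, about 2° too wide. The potential was fitted to ωB97M-V with def2-TZVPD. At the transition state, where C3 meets C1, H8···H1 is down to 1.91 Å. At the saddle point, where C7 meets C6, S10···O2 is down to 2.51 Å. Before the turn N5-C4 is 1.42 Å, at the saddle point 1.45 Å, after the turn 1.42 Å. At the transition state the angle C3-N5-C4 comes to 124°; it is 128° before the turn and 128° after the turn.

Gas-phase electronic energy is meant, measured from the starting form. The turn costs a climb of 23.1 kcal/mol to the saddle point. The barrier rests on a single starting conformer. The forecast of 20.0 kcal/mol for the barrier was 3.1 kcal/mol too low. The second minimum sits 1.9 kcal/mol above the first, leaving 21.2 kcal/mol for the reverse step. The passage with C3 facing C6 was not computed.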